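`CC[N:2]=[N+:4]=[N-:6].CS(=O)(=O)[C:3](C)=[CH2:1]`

I start with what sits where. N2 carries an ethyl group. N4 stands in the middle of the azide chain, and N6 is its bare end. C3 carries a methyl group and a methylsulfonyl group. C1 is a plain methylene end, doubly bonded to C3.

Here is the reaction as drawn: `CC[N:2]=[N+:4]=[N-:6].CS(=O)(=O)[C:3](C)=[CH2:1]>>CC[N:2]1[N:4]=[N:6][CH2:1][C@@:3]1(C)S(C)(=O)=O`. The step drawn here, read from left to right, is a 1,3-dipolar cycloaddition of an azide to an alkene. I count two new bonds, N2-C3 and N6-C1. C3-C1 drops to a single bond. N2-N4 drops to a single bond. The product holds a ring of five atoms.

Now the blind forecast, made from the structures alone. The forecaster reasoned that the sulfonyl group would pull electron density from the double bond. It reasoned that C1 would then be the electron-poor site. It mistook N6 for the more nucleophilic end, which in an azide is the substituted nitrogen, here N2. On that mistaken premise, pairing N6 with C1 and N2 with C3 should suit the polarity and lower the barrier. The forecaster expected a cost from building a quaternary carbon at C3. The ethyl group on N2 should add to that cost. The forecaster judged that cost and activation would roughly cancel. On the reaction energy, the forecaster reasoned that trading two pi bonds for two sigma bonds would release much energy. It expected the new quaternary carbon and the sulfonyl group to trim that gain slightly.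

Time for a number. I fix the setting once: the setting, unless another is named: electronic energy, ωB97M-V/def2-TZVP//B3LYP-D3(BJ)/def2-SVP, the gas phase, with a barrier measured from the separated molecules. For the climb itself I get a barrier that comes to 15.3 kcal/mol above the separated molecules, in electronic energy at ωB97M-V/def2-TZVP//B3LYP-D3(BJ)/def2-SVP in the gas phase. The blind forecast of 24.0 kcal/mol for the barrier in electronic energy above the separated molecules at ωB97M-V/def2-TZVP//B3LYP-D3(BJ)/def2-SVP in the gas phase was 8.7 kcal/mol too high.

I commit to that and change the kind of energy. I land first on a barrier that comes to 16.6 kcal/mol above the separated molecules, in electronic energy with zero-point energy at ωB97M-V/def2-TZVP//B3LYP-D3(BJ)/def2-SVP in the gas phase. Next I find a barrier that comes to 15.9 kcal/mol above the separated molecules, in enthalpy at ωB97M-V/def2-TZVP//B3LYP-D3(BJ)/def2-SVP in the gas phase. The calculation then places a barrier that comes to 30.4 kcal/mol above the separated molecules, in free energy (harmonic, 1 atm) at ωB97M-V/def2-TZVP//B3LYP-D3(BJ)/def2-SVP in the gas phase. I note a barrier that comes to 30.5 kcal/mol above the separated molecules, in free energy (low modes after Grimme, 1 atm) at ωB97M-V/def2-TZVP//B3LYP-D3(BJ)/def2-SVP in the gas phase.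

A standard state is the reference concentration at which each dissolved species enters a free energy. I move to the molar one. That leaves a barrier that comes to 28.5 kcal/mol above the separated molecules, in free energy (harmonic, 1 M) at ωB97M-V/def2-TZVP//B3LYP-D3(BJ)/def2-SVP in the gas phase. The last entry is a barrier that comes to 28.6 kcal/mol above the separated molecules, in free energy (low modes after Grimme, 1 M) at ωB97M-V/def2-TZVP//B3LYP-D3(BJ)/def2-SVP in the gas phase.

Now, where does the step lead? I get a -23.0 kcal/mol reaction energy between the minima at the two ends of the path, in electronic energy at ωB97M-V/def2-TZVP//B3LYP-D3(BJ)/def2-SVP in the gas phase. I also have a -19.5 kcal/mol reaction energy between the minima at the two ends of the path, in electronic energy at B3LYP-D3(BJ)/def2-SVP in the gas phase. I then find a -32.6 kcal/mol reaction energy between the separate, relaxed molecules of the two sides, in electronic energy at ωB97M-V/def2-TZVP//B3LYP-D3(BJ)/def2-SVP in the gas phase. The blind forecast of -28.0 kcal/mol for the reaction energy in electronic energy between the separate, relaxed molecules of the two sides at ωB97M-V/def2-TZVP//B3LYP-D3(BJ)/def2-SVP in the gas phase was 4.6 kcal/mol too high.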